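Take the reaction as drawn: `N#CC[N:7]=[N+:4]=[N-:3].[CH2:6]=[CH2:2]>>N#CC[N:7]1[N:4]=[N:3][CH2:2][CH2:6]1`. Which groups sit on the reacting atoms? Begin with the azide, `N#CC[N:7]=[N+:4]=[N-:3]`. Its chain runs N7, N4, N3, and the only substituent on that chain stands on N7: a methylene carbon, which in turn carries the cyano group. N3 at the other end bears no group at all, and the formal charges as drawn are plus on N4 and minus on N3. And the other partner, `[CH2:6]=[CH2:2]`? There you find no substituent whatever: C6 and C2 are two methylene ends joined by a double bond, each with two hydrogens. These two ends are alike as drawn, while the two ends of the azide chain differ, and the labels tell you which carbon goes to which nitrogen.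

What do you get in the product, `N#CC[N:7]1[CH2:6][CH2:2][N:3]=[N:4]1`? N7 is now bonded to C6, N3 is bonded to C2, and C2 stays bonded to C6, so a ring closes through N7, N4, N3, C2 and C6. So two bonds form in the same step, N7-C6 and N3-C2. What gives way? C6-C2 drops to a single bond, and N7-N4 drops to a single bond. N7 ends up with three single bonds, to its methylene carbon, to N4 and to C6, and the formal charges of the azide are gone. The cyano group and the methylene carbon beside it are drawn the same on both sides, so neither belongs to the bonds that change. Where does that leave the saddle point between the two ends of the path? There the reacting atoms form a ring of five atoms: N7, N4, N3, C2 and C6. How high is the barrier to reach it?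

Each number in a solvent rests on single points at the gas-phase geometries, in electronic energy at B3LYP-D3(BJ)/def2-SVP, and is set against the gas phase; the barrier is counted from the complex of the two partners; up to 0.5 kcal/mol counts as about the same. For this step the calculation finds a barrier of 15.7 kcal/mol in the gas phase. Acetonitrile raises the barrier by 0.5 kcal/mol in the conductor-like model and lowers it by 0.2 kcal/mol in SMD: both count as about the same as in the gas phase. Toluene raises the barrier by 0.3 kcal/mol in the conductor-like model and lowers it by 0.6 kcal/mol in SMD: the first counts as about the same as in the gas phase. Acetonitrile and toluene leave the barrier about where the other does, 0.2 kcal/mol apart, both in the conductor-like model. Charges are IAO charges. The labelled atoms are the azide nitrogens N7, N4 and N3 and the ethene carbons C6 and C2; N7-C6 and N3-C2 form, N7-N4 drops to a single bond and C6-C2 drops to a single bond. Signs aside, the labelled atoms bear 0.26 e less charge at the transition state than at the reactant end of the path. Take 100 steps computed alike whose labelled atoms bear over 0.10 e less charge, signs aside, at the transition state: acetonitrile in the conductor-like model lowers the barrier in 31 of them, leaves it about the same in 36 and raises it in 33; this step is among the 36 with about the same barrier; in SMD acetonitrile leaves this step's barrier about the same.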